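Notes to self on the ring closure of `C/[CH:2]=[CH:3]\[C:6](C)=[C:9]=N` and `C[C:6](=[C:9]=N)/[CH:3]=[CH:2]\O`. Reading the drawings: C2 is the end carbon of the alkene, C3 sits next to it, C6 carries a methyl group in both members, and C9 is the middle carbon of the cumulated unit that ends in nitrogen. The labelled reaction for the methyl member is `C[C:6](=[C:9]=N)/[CH:3]=[CH:2]\C>>[H]/N=[C:9]1\[C:6](C)=[CH:3][CH:2]1C`. C2-C9 forms, and the product holds a ring of four carbons with the imine outside it. The one thing that varies is the group on C2, methyl or hydroxy. It sits directly on an atom that gains a bond.

What would one say from the structures alone? The forecaster pictured the closure as polar, with C2 giving electron density to C9. It reasoned that the oxygen lone pair of a hydroxy group would push electron density onto C2 and stabilise the transition state, mistaking C2 for the carbon that the lone pair makes nucleophilic, which in this enol is C3. The methyl group was expected to donate only weakly. The forecaster also thought that the hydroxy hydrogen could reach toward the nitrogen as the ring closes, which it judged to be a further help. It argued that the methyl group would get in the way at the rotating end. The forecaster concluded that the hydroxy member would have the lower barrier by a clear margin.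

For the energies, the level is ωB97M-V/def2-TZVP//B3LYP-D3(BJ)/def2-SVP in the gas phase and the energies are given in electronic energy, unless something else is named; a barrier is counted from the minimum at the reactant end of the path. On which member comes first: the blind forecast that the hydroxy member would have the lower barrier does not hold: the barrier in electronic energy above the minimum at the reactant end of the path at ωB97M-V/def2-TZVP//B3LYP-D3(BJ)/def2-SVP in the gas phase for the hydroxy member, 44.1 kcal/mol, is higher than that for the methyl member, 37.7 kcal/mol. The blind forecast of 3.0 kcal/mol for the gap by which the hydroxy member would lie below the other, both barriers taken in electronic energy above the minimum at the reactant end of the path at ωB97M-V/def2-TZVP//B3LYP-D3(BJ)/def2-SVP in the gas phase, came out 9.4 kcal/mol too large. From one member to the other, the barrier in electronic energy above the minimum at the reactant end of the path at ωB97M-V/def2-TZVP//B3LYP-D3(BJ)/def2-SVP in the gas phase of the hydroxy member lies 6.4 kcal/mol above that of the methyl member.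

Now the transition states, where the reacting atoms form a ring of four atoms. The varied group stands on C2. The bond to ask about is C2-C9. In the optimised structures, C2-C9 at the transition state of the methyl member, 2.13 Å, and that bond at the transition state of the hydroxy member, 2.12 Å, are about the same. As for the place on the path, the transition state is central in both members. Where does each step end? At the product side, the reaction energy in electronic energy between the minima at the two ends of the path at ωB97M-V/def2-TZVP//B3LYP-D3(BJ)/def2-SVP in the gas phase for the methyl member, -4.8 kcal/mol, is lower than that for the hydroxy member, -2.6 kcal/mol.

A check at the level of the geometries comes next. The methyl member has a 36.8 kcal/mol barrier in electronic energy above the minimum at the reactant end of the path at B3LYP-D3(BJ)/def2-SVP in the gas phase for the methyl member. The hydroxy member has a 44.1 kcal/mol barrier in electronic energy above the minimum at the reactant end of the path at B3LYP-D3(BJ)/def2-SVP in the gas phase for the hydroxy member.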